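`c1ccc([C:1]#[N+:7][CH2-:4])cc1.Fc1ccc([C:6]#[CH:9])cc1>>Fc1ccc([C:6]2=[CH:9][C:1](c3ccccc3)=[N:7][CH2:4]2)cc1`

`c1ccc([C:1]#[N+:7][CH2-:4])cc1.c1ccc([C:6]#[CH:9])nc1>>c1ccc([C:1]2=[N:7][CH2:4][C:6](c3ccccn3)=[CH:9]2)cc1`

One class holds both reactions shown: taken from left to right as drawn, either one is a 1,3-dipolar cycloaddition of a nitrile ylide to an alkyne.

The same molecule stands on the left-hand side of the 4-fluorophenyl member and of the 2-pyridyl member: a phenyl ring on C1, a triple bond from C1 to N7, and the methylene end C4 on N7, drawn with a positive charge on N7 and a negative charge on C4. Beside it each member has a terminal alkyne, with C6 triply bonded to C9 and a hydrogen on C9. On the right-hand side of each member stands one neutral molecule with a five-membered ring. Its ring atoms, in order, are C1, N7, C4, C6 and C9. Two bonds are new on that side: C1-C9 and C4-C6. No bond is gone outright. C9-C6 is drawn triple on the left-hand side and double on the right-hand side, and the carbon-nitrogen bond at the phenyl-bearing carbon is drawn the same way, triple on the left-hand side and double on the right-hand side.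

The one group that changes is the group on C6. In the 4-fluorophenyl member, C6 carries a benzene ring with fluorine opposite the point of attachment. In the 2-pyridyl member, C6 carries a pyridine ring joined through the carbon next to the ring nitrogen. On both sides of each reaction the group sits directly on C6, an atom whose bonds change. The fluorine lies five bonds from C6, the pyridine nitrogen two.

Which member has the lower, that is the more negative, reaction energy is said only for differences above 1.0 kcal/mol; for both members the reaction energy is taken between the separate, relaxed molecules of the two sides, right-hand side less left-hand side; what is compared throughout is the electronic reaction energy at B3LYP-D3(BJ)/def2-SVP; the same structures, those optimised in the gas phase, are used in both media.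

The reaction energies in the gas phase are -94.4 kcal/mol (the 4-fluorophenyl member) and -98.2 kcal/mol (the 2-pyridyl member); the two differ by 3.8 kcal/mol, with the 2-pyridyl member the lower.

In a conductor-like polarizable continuum model of toluene, -94.2 kcal/mol is computed as the reaction energy of the 4-fluorophenyl member, -97.3 kcal/mol as that of the 2-pyridyl member: the 2-pyridyl member is lower in reaction energy by 3.1 kcal/mol.

Subtracting the 4-fluorophenyl member's reaction energy from the 2-pyridyl member's gives the energy of a formal exchange: the 2-pyridyl member's reaction forwards, the 4-fluorophenyl member's backwards.

The shifts from the gas phase to the conductor-like model of toluene are +0.2 kcal/mol (the 4-fluorophenyl member) and +0.9 kcal/mol (the 2-pyridyl member); the difference reads -3.8 kcal/mol in the gas phase and -3.1 kcal/mol in the conductor-like model of toluene and so changes by 0.7 kcal/mol.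

In this class, where 175 pairs of 187 reactions are counted, this change of medium shifts a reaction energy by 0.6 kcal/mol and the difference within a pair by 0.2 kcal/mol, median sizes; in eight pairs out of ten the difference changes by at most 0.3 kcal/mol; ranking is possible in the gas phase for 99 pairs: in the conductor-like model of toluene the ranking comes out the same in 93, opposite in none, too close to call in 6; this pair is part of that count.

On a further pair from this class, take the difference as it stands in the gas phase and use that value in the conductor-like model of toluene: eight pairs out of ten stay within 0.3 kcal/mol; of the 99 ranked pairs the ranking survives in 93; one reaction energy alone shifts by 0.6 kcal/mol in the median, at least double the 0.2 kcal/mol of a difference; agreement between the two settings is counted; the accuracy of the continuum model is a separate matter.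

Held against that rule, this pair's difference changes by 0.7 kcal/mol, outside the rule's 0.3 kcal/mol; the ranking is the same both times: the 2-pyridyl member lies lower in the gas phase and in the conductor-like model of toluene.

How often such an estimate holds was counted on some computed cases of the class; for further cases it may hold less often.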